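`[CH:3]#[N+:2][NH-:5].CC(C)(C)[C:8](c1ccco1)=[O:9]`

Five atoms make up the ring in which the bonds change: C3, N2 and N5 from one molecule, C8 and O9 from the other. The reaction as drawn is `[CH:3]#[N+:2][NH-:5].CC(C)(C)[C:8](c1ccco1)=[O:9]>>CC(C)(C)[C@@:8]1(c2ccco2)[NH:5][N:2]=[CH:3][O:9]1`. The step drawn here, read from left to right, is a 1,3-dipolar cycloaddition of a nitrile imine to a carbonyl group.

Take the left side atom by atom. In `[CH:3]#[N+:2][NH-:5]` the chain runs from C3, which carries one hydrogen, through N2 to N5, which carries one hydrogen as well. C3 is triply bonded to N2, N2 bears a formal positive charge, and N5 bears a formal negative charge. In `CC(C)(C)[C:8](=[O:9])c1ccco1` the carbonyl carbon C8 carries a tert-butyl group and a furan ring, attached through the ring carbon next to the ring oxygen, and it is doubly bonded to O9. Each end of the three-atom chain finds a partner in the carbonyl group. Two bonds form, C3-O9 and N5-C8, and they close the ring of `CC(C)(C)[C@@:8]1(c2ccco2)[NH:5][N:2]=[CH:3][O:9]1`. In that ring O9 stands between C8 and C3, and N5 stands between C8 and N2. C3-N2 drops to a double bond, and O9-C8 drops to a single bond. N2-N5 is drawn as a single bond on both sides. C8 is a stereocentre in the drawn product, and the furan ring is drawn alike on both sides.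

The position and the height of the transition state are left open by the drawing. For what comes, unless something else is named, barriers are counted from the complex of the two partners and given in electronic energy, in the gas phase, at B3LYP-D3(BJ)/def2-SVP. Bond orders are Wiberg bond orders in the IAO basis and charges are IAO charges.

The bonds to follow along the path are C3-O9 and N5-C8. Where does the transition state lie? 39% of the stretch of the path in which the bonds change lies before the transition state. The distances to read are those of C3-O9 and N5-C8: the point at 39% of the stretch of the path in which the bonds change has an electronic energy at B3LYP-D3(BJ)/def2-SVP in the gas phase of 14.4 kcal/mol above the complex of the two partners, with 2.01 Å for C3-O9 (bond order 0.30), 2.26 Å for N5-C8 (0.25). How high is the barrier? The calculation gives a barrier of 14.4 kcal/mol at B3LYP-D3(BJ)/def2-SVP in the gas phase, in electronic energy, above the complex of the two partners. Beside it stands a barrier of 14.2 kcal/mol at ωB97M-V/def2-TZVP//B3LYP-D3(BJ)/def2-SVP in the gas phase, in electronic energy, above the complex of the two partners. How far have the bond changes come at the transition state? Judged by how far the bond changes have come at the transition state, 27% on average (under 40% early, over 60% late), the transition state is early; the per cent of the stretch says where it lies on the way, which is another measure. Along the path the bonds change in one stage.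

Then C3-O9 and N5-C8 are read once again: the point at 97% of the stretch of the path in which the bonds change has an electronic energy at B3LYP-D3(BJ)/def2-SVP in the gas phase of 28.5 kcal/mol below the complex of the two partners, with 1.39 Å for C3-O9 (bond order 1.01), 1.67 Å for N5-C8 (0.86). The path goes on beyond the point at 97% of that stretch: the energy there is still 9.5 kcal/mol above the minimum at the product end of the path. The step comes out with a -38.0 kcal/mol reaction energy at B3LYP-D3(BJ)/def2-SVP in the gas phase, in electronic energy, between the minima at the two ends of the path. B3LYP-D3(BJ)/def2-SVP puts this step's reaction energy too high: on the same geometries ωB97M-V/def2-TZVP gives -48.2 kcal/mol.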